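The forecaster could see the structures, the bonds that change, the level and the medium. No number of the calculation reached it. The step as drawn is `CCC[C:3]1=[C:1](C#N)[C@H:4]2O[C@@H:6]1[CH:9]=[CH:2]2>>CCC[C:3]#[C:1]C#N.o1[cH:4][cH:2][cH:9][cH:6]1`.

As drawn, from left to right, this step is a retro-Diels-Alder loss of an alkyne from a 7-oxanorbornadiene to a furan.

What do the structures show? The drawn reactant holds two five-membered rings that share the oxygen atom and its two bridgehead carbons, and each of those rings carries one carbon-carbon double bond. The oxygen bridges C4 and C6. C4 is also joined to C1 and C2, and C6 is also joined to C3 and C9. The propyl group stands on C3 and the cyano group on C1. The bonds C4-C1 and C6-C3 must break. That leaves C3 and C1 joined by a triple bond in the alkyne `CCCC#CC#N`, which keeps the propyl and cyano groups. C4, C2, C9, C6 and the oxygen remain as the ring of the furan `c1ccoc1`. The oxygen keeps both its carbon neighbours.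

How high should the barrier be? The forecaster reasoned that the furan would regain its stabilisation as the bonds stretch. It reasoned that the tight oxygen-bridged frame should ease the climb as well. The forecaster argued that the cyano group could take up electron density from the developing alkyne as the sigma bonds loosen. The forecaster concluded that these features would put the barrier below that of a plain hydrocarbon case.

How should the two bridge bonds differ? The forecaster reasoned that negative charge arising at C1 would be stabilised by the cyano group. C4-C1 should therefore be the weaker bridge bond. C6-C3 should stay tighter at the propyl-bearing C3. The forecaster expected C4-C1 to be clearly the longer of the two at the transition state.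

Where on the path should the transition state lie? The forecaster pictured both bonds stretched well past a single bond and still some way from broken. It assumed that the step would cost energy overall. The transition state should then be central.

Now to the calculation, and to the height of the climb. For the energies, what follows is electronic energy with zero-point energy at PBE0-D3(BJ)/def2-TZVP on geometries from B3LYP-D3(BJ)/def2-SVP in the gas phase wherever nothing else is named, with each barrier counted from the reactant at its lowest located minimum. With the saddle point and the minima on both sides kept as optimised at B3LYP-D3(BJ)/def2-SVP, the barrier in electronic energy with zero-point energy above the reactant at its lowest located minimum in the gas phase comes to 29.4 kcal/mol at B3LYP-D3(BJ)/def2-SVP, 34.5 kcal/mol at M06-2X/6-31G(d), 37.1 kcal/mol at ωB97M-V/def2-TZVP, 37.5 kcal/mol at ωB97X-D/def2-SVP and 34.1 kcal/mol at PBE0-D3(BJ)/def2-TZVP. The blind forecast of 29.0 kcal/mol for the barrier in electronic energy with zero-point energy above the reactant at its lowest located minimum at PBE0-D3(BJ)/def2-TZVP//B3LYP-D3(BJ)/def2-SVP in the gas phase came out 5.1 kcal/mol too low.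

What does the step cost from end to end? The step as a whole carries a 15.1 kcal/mol reaction energy in electronic energy with zero-point energy between the separate, relaxed molecules of the two sides at PBE0-D3(BJ)/def2-TZVP//B3LYP-D3(BJ)/def2-SVP in the gas phase.

Does a surrounding continuum move the climb? Going from the gas phase to the SMD (solvation model based on density) continuum model of acetonitrile at B3LYP-D3(BJ)/def2-SVP, in electronic energy, moves the barrier, counted from the reactant at its lowest located minimum, by 0.2 kcal/mol, which counts as about the same. Next, going from the gas phase to the SMD (solvation model based on density) continuum model of toluene at B3LYP-D3(BJ)/def2-SVP, in electronic energy, moves the barrier, counted from the reactant at its lowest located minimum, by 0.1 kcal/mol, which counts as about the same.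

What do the two bridge bonds measure? The path opens with C4-C1 measuring 1.57 Å at the reactant end of the path and C6-C3 measuring 1.56 Å. The saddle point shows C4-C1 measuring 2.33 Å at the transition state. The forecast of 2.25 Å for C4-C1 came out 0.08 Å too short, which counts as a hit. The partner bridge bond comes with C6-C3 measuring 1.99 Å. The forecast of 2.10 Å for C6-C3 came out 0.11 Å too long, which counts as a hit.

What motion carries the molecule across? The optimised saddle point has a single imaginary frequency of 458i cm-1. Of the stretching of the two breaking bonds in the imaginary mode, C4-C1 makes up 35%, and of the stretching of the two breaking bonds in the imaginary mode, C6-C3 makes up 65%. The path has a single stage.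

Last comes the look of the transition state, bond by bond. Charges are IAO charges and bond orders are Wiberg bond orders in the IAO basis, at B3LYP-D3(BJ)/def2-SVP. The two bridge bonds stand at a bond order of 0.29 for C4-C1 at the transition state and a bond order of 0.47 for C6-C3. The carbons of the departing alkyne hold a bond order of 2.20 for C3-C1. The ring of the coming furan carries a bond order of 1.34 for C4-C2, a bond order of 1.26 for C9-C6 and a bond order of 1.54 for C2-C9. At the transition state, C4-C1 is further along than C6-C3. In numbers, C4-C1 has made 69% of its change in bond order at the transition state, and C6-C3 has made 50% of its change in bond order. The two breaking bonds have made 60% of their change in bond order on average. The blind forecast that the transition state would be central holds: the transition state is central.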